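In `O=[C:2]=[CH:5]Cl.CC(C)=[C:4]=[O:1]>>CC(C)=[C:4]1[C@@H:5](Cl)[C:2](=O)[O:1]1`, C5 bears a chlorine atom and a hydrogen atom, its neighbour C2 bears an unlabelled oxygen atom through a double bond, C4 bears O1 through a double bond, and the carbon next to C4 bears two methyl groups. As drawn, from left to right, this step is a [2+2] cycloaddition of two ketenes to a 4-alkylidene beta-lactone (the diketene type). The left-hand molecule is chloroketene, a chain of the unlabelled oxygen, C2 and C5 joined by two double bonds, with C2 as its middle carbon and C5 as its end carbon. The right-hand molecule is dimethylketene, a chain of O1, C4 and the carbon with the two methyl groups, again joined by two double bonds, with C4 as its middle carbon. Two new bonds link the molecules crosswise. C5-C4 forms between the end carbon of the left-hand molecule and the middle carbon of the right-hand one. C2-O1 forms between the middle carbon of the left-hand molecule and the oxygen of the right-hand one. C5-C2 drops to a single bond, and C4-O1 drops to a single bond; neither pair of atoms comes apart, and no bond is drawn as broken. What is new in the product is a four-membered ring of C4, C5, C2 and O1. In that ring, C5 is a stereocentre with its chlorine and hydrogen, C2 is the carbonyl carbon of a cyclic ester, and C4 bears a double bond outside the ring to the carbon with the two methyl groups. On geometries from B3LYP-D3(BJ)/def2-SVP throughout: electronic energies in the gas phase, with barriers from the separated molecules. Between M06-2X/def2-TZVP and ωB97M-V/def2-TZVP this step's barrier moves by -1.7 kcal/mol: from 21.0 kcal/mol to 19.3 kcal/mol. That move has a median of -0.9 kcal/mol in its class (266 steps computed alike) and runs from -1.8 kcal/mol to -0.3 kcal/mol in eight of ten: this step lies inside that span. What to allow for on a next step of this class computed alike: 0.9 kcal/mol around the barrier at M06-2X/def2-TZVP with the class's median added, as in eight of ten or more of these steps. Held against this step: the sum, 20.1 kcal/mol, lies 0.8 kcal/mol from the barrier at ωB97M-V/def2-TZVP, 19.3 kcal/mol: inside the allowance.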